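`O=[c:4]1[o:5][n:3][c:9](-[c:8]2ccccc2Cc2ccccc2)[o:6]1>>O=[C:4]=[O:5].c1ccc(Cc2cccc[c:8]2[N:3]=[C:9]=[O:6])cc1`

`O=[c:4]1[o:5][n:3][c:9](-[c:8]2ccccc2OC(F)(F)F)[o:6]1>>O=[C:4]=[O:5].FC(F)(F)Oc1cccc[c:8]1[N:3]=[C:9]=[O:6]`

Taken from left to right as drawn, the one reaction is a loss of carbon dioxide from a dioxazolone to an isocyanate (the Lossen type) and so is the other.

The benzyl member and the trifluoromethoxy member share one reacting core. On the left-hand side of each stands a single molecule with a five-membered ring of the atoms C4, O5, N3, C9 and O6, in which C4 carries an exocyclic carbonyl oxygen and C9 is joined to C8 of a benzene ring. On the right-hand side of each stand two molecules: carbon dioxide, built from C4, O5 and that carbonyl oxygen, and an aryl isocyanate, in which the chain of N3, C9 and O6 hangs from C8. One new bond forms, C8-N3, and it has no counterpart on the left-hand side. Three bonds break: C8-C9, N3-O5 and C4-O6. C9-O6 rises to a double bond in the isocyanate, and O5-C4 rises to a double bond in carbon dioxide. The one group that is changed is the substituent on the benzene ring: a benzyl group, attached through its methylene carbon, in the benzyl member, and a trifluoromethoxy group, attached through its oxygen, in the trifluoromethoxy member. On both sides of each reaction this group stands on the ring carbon adjacent to C8, next to an atom whose bonds change. Its own atoms take part in none of these bond changes.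

Structures are not part of the comparison: reactants and products are the gas-phase ones in both media; what is compared throughout is the electronic reaction energy at B3LYP-D3(BJ)/def2-SVP; lower means more negative or less positive, and a lower member is named only where the two differ by more than 1.0 kcal/mol; either member's reaction energy is a difference between the separate, relaxed molecules of the two sides: right-hand side less left-hand side.

Taken in the gas phase, the reaction energy is -42.9 kcal/mol in the benzyl member's case and -45.5 kcal/mol in the trifluoromethoxy member's; the two differ by 2.6 kcal/mol, with the trifluoromethoxy member the lower.

In a conductor-like polarizable continuum model of acetonitrile the benzyl member shows a reaction energy of -42.1 kcal/mol, the trifluoromethoxy member one of -43.8 kcal/mol; the two differ by 1.7 kcal/mol, with the trifluoromethoxy member the lower.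

Run the trifluoromethoxy member's reaction forwards and the benzyl member's backwards, on paper: the energy of that exchange is the trifluoromethoxy member's reaction energy less the benzyl member's.

As the medium changes, the benzyl member's reaction energy shifts by +0.8 kcal/mol, the trifluoromethoxy member's by +1.7 kcal/mol; that takes the difference from -2.6 kcal/mol to -1.7 kcal/mol: a change of 0.9 kcal/mol.

For this class the count runs over 269 pairs, which draw on 190 reactions: by size, reaction energies shift by 1.1 kcal/mol in the median and differences change by 0.2 kcal/mol; eight in ten differences change by no more than 0.5 kcal/mol; of 104 pairs with a lower member in the gas phase, that member is still the lower in the conductor-like model of acetonitrile in 96, the other one in none, and the call is too close in 8; this pair was itself counted.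

If the pair is a new one of this class, estimate the difference in the conductor-like model of acetonitrile by the one in the gas phase; eight times out of ten the two lie within 0.5 kcal/mol; of the 104 ranked pairs the ranking survives in 96; the 0.2 kcal/mol of a difference compares with 1.1 kcal/mol for a reaction energy on its own: at least double; what is measured is the change of medium, not the error of the continuum model.

For this pair the rule is off by 0.9 kcal/mol, a miss outside the 0.5 kcal/mol that covers eight pairs in ten; in the gas phase as in the conductor-like model of acetonitrile, the lower reaction energy belongs to the trifluoromethoxy member.

How often such an estimate holds was counted on some computed cases of the class; for further cases it may hold less often.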